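A: Read the chain as drawn, `OC/[CH:7]=[CH:8]/COC/[CH:5]=[CH:3]/[CH:6]=[CH2:4]`. C4 is a terminal methylene end, and C4, C6, C3 and C5 make up the diene. C7 and C8 are the alkene. C7 bears the hydroxymethyl group, and C8 is tied to C5 through a methylene, the ether oxygen and another methylene.

B: Which bonds must change?

A: C4-C7 forms and C5-C8 forms. C6-C3 rises to a double bond, while C4-C6, C3-C5 and C7-C8 each drop to a single bond. The product `OC[C@H]1CC=C[C@@H]2COC[C@H]12` has a cyclohexene fused to a five-membered oxygen ring, and the transition state has the cis shape.

B: What would one say of the climb from the structures alone?

A: The forecaster reasoned that neither partner carries a substituent that would polarise it. It reasoned that the tether should spare some of the cost of bringing the two ends into place. The barrier was therefore expected to lie somewhat under that of a plain untethered pair.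

B: And the energy of the whole step?

A: The forecaster argued that two pi bonds would be traded for two sigma bonds, and it thought the fused product would carry only a mild penalty. A strongly negative reaction energy was expected.

B: State the convention.

A: For what comes now, the level is ωB97M-V/def2-TZVP//B3LYP-D3(BJ)/def2-SVP in the gas phase and the energies are given in electronic energy, unless something else is named; a barrier is counted from the reactant at its lowest located minimum. The saddle point stands at a 26.7 kcal/mol barrier in electronic energy above the reactant at its lowest located minimum at ωB97M-V/def2-TZVP//B3LYP-D3(BJ)/def2-SVP in the gas phase.

B: On that height: the blind forecast of 27.0 kcal/mol for the barrier in electronic energy above the reactant at its lowest located minimum at ωB97M-V/def2-TZVP//B3LYP-D3(BJ)/def2-SVP in the gas phase came out 0.3 kcal/mol too high, which counts as a hit. And the reaction energy?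

A: The blind forecast of -38.0 kcal/mol for the reaction energy in electronic energy between the separate, relaxed molecules of the two sides at ωB97M-V/def2-TZVP//B3LYP-D3(BJ)/def2-SVP in the gas phase came out 0.8 kcal/mol too high, which counts as a hit.

B: Now the kinds of energy.

A: Zero-point energy is the vibrational energy that a molecule keeps even in its lowest vibrational state. With it the calculation has a 27.6 kcal/mol barrier in electronic energy with zero-point energy above the reactant at its lowest located minimum at ωB97M-V/def2-TZVP//B3LYP-D3(BJ)/def2-SVP in the gas phase. Next comes a 26.4 kcal/mol barrier in enthalpy above the reactant at its lowest located minimum at ωB97M-V/def2-TZVP//B3LYP-D3(BJ)/def2-SVP in the gas phase.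

B: Free energy?

A: Going from electronic energy to free energy (harmonic, 1 atm) at B3LYP-D3(BJ)/def2-SVP in the gas phase raises the barrier, counted from the reactant at its lowest located minimum, by 3.9 kcal/mol. With the other treatment of the low modes the result is a 29.6 kcal/mol barrier in free energy (low modes after Grimme, 1 atm) above the reactant at its lowest located minimum at ωB97M-V/def2-TZVP//B3LYP-D3(BJ)/def2-SVP in the gas phase.

B: The standard state?

A: There the same treatment yields a 29.6 kcal/mol barrier in free energy (low modes after Grimme, 1 M) above the reactant at its lowest located minimum at ωB97M-V/def2-TZVP//B3LYP-D3(BJ)/def2-SVP in the gas phase.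

B: What of the other starting point?

A: The calculation finds a 23.2 kcal/mol barrier in electronic energy above the minimum at the reactant end of the path at ωB97M-V/def2-TZVP//B3LYP-D3(BJ)/def2-SVP in the gas phase.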